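The bonds to be made and undone are read from `C=[N:8]C(N)[CH:9]=[C:4]=[CH2:5]>>C=[N+:8]1[C@@H](N)[CH-:9][C:4]1=[CH2:5]`: N8-C4 forms, and C9-C4 drops to a single bond. The bonds that change in this step: a carbon-nitrogen bond forms and a carbon-carbon double bond becomes a single bond; the members of its class, steps that start from one molecule, drawn from a public data set and recomputed here, share this pattern. Membership goes by the changing bonds and by which of them share an atom, not by what else the molecule bears; the largest member has 10 non-hydrogen atoms.

What is the starting molecule? `[CH2:5]=[C:4]=[CH:9]C(N)[N:8]=C` is an open chain of seven non-hydrogen atoms. At one end stands an allene unit, in which C4 is the middle carbon, doubly bonded to both C5 and C9. C5 is a methylene end, and C9 bears one hydrogen. C9 is joined to a saturated carbon that carries an amino group and a hydrogen. That carbon is bonded to N8, an imine nitrogen, which is doubly bonded to the methylene carbon at the other end of the chain.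

How do the two ends of the new bond stand to each other? N8 and C4 are separated by two atoms, the saturated carbon and C9, so the new bond closes a ring.

What is new in `[CH2:5]=[C:4]1[CH-:9][C@H](N)[N+:8]1=C`? It has a four-membered ring of N8, the amino-bearing carbon, C9 and C4. N8 now bears a formal positive charge and C9 a formal negative charge, while C4 bears its ring bonds to N8 and C9 and the methylene C5 outside the ring.

Electronic energies in the gas phase, barriers from the minimum at the reactant end of the path; both levels on geometries from B3LYP-D3(BJ)/def2-SVP. Between B3LYP-D3(BJ)/def2-SVP and ωB97M-V/def2-TZVP this step's barrier moves by +4.0 kcal/mol: from 39.1 kcal/mol to 43.1 kcal/mol. Eight of ten of the 96 steps of its class computed alike show a move between -3.4 kcal/mol and +2.8 kcal/mol, with a median of -0.5 kcal/mol: this step lies over the upper end of that span. In the median the class hardly moves, by -0.5 kcal/mol: what matters is the allowance; for a next step of this class computed alike, add the class's median to its barrier at B3LYP-D3(BJ)/def2-SVP and allow 3.3 kcal/mol either way for the barrier at ωB97M-V/def2-TZVP: of the steps counted, eight of ten or more bear that out. Left as it stands, this step's 39.1 kcal/mol at B3LYP-D3(BJ)/def2-SVP lies 4.0 kcal/mol from its barrier at ωB97M-V/def2-TZVP; adding the median gives 38.6 kcal/mol and leaves 4.5 kcal/mol: outside the allowance; here the barrier at B3LYP-D3(BJ)/def2-SVP taken as it is lies nearer than the sum. The 96 steps counted include this step.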